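`CC(=O)[C@:1](C)([CH3:4])[Se@:2](C)=[O:5]`

H4-O5 forms in the reaction `CC(=O)[C@:1](C)([CH3:4])[Se@:2](C)=[O:5]>>CC(=O)[C:1](C)=[CH2:4].C[Se:2][OH:5]`. In the same step H4-C4 breaks, and C1-Se2 breaks. The step drawn here, read from left to right, is a selenoxide syn elimination.

The reactant, `CC(=O)C(C)(C)[Se@](C)=O`, has a single molecule holding every reacting atom. C1 is a carbon with four substituents and no hydrogen: an acetyl group, a methyl group that keeps all its bonds, the methyl carbon C4, and the selenium atom Se2. C4 carries three hydrogens, and H4 is the one that takes part. Se2 bears C1, a methyl group of its own, and O5, which is drawn with a double bond to selenium and has no other partner. The hydrogen donor C4 and the hydrogen acceptor O5 thus stand on neighbouring atoms, C1 and Se2, which are bonded to each other. The carbonyl group of the acetyl unit and the methyl group on selenium are untouched by the bond changes drawn here.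

At the saddle point the reacting atoms C1, C4, H4, O5 and Se2 form a ring of five atoms, and the carbonyl group of the acetyl unit is s-trans to the forming C4-C1 double bond.

Two molecules result from the one. In `[CH2:4]=[C:1](C)C(C)=O`, C4-C1 rises to a double bond next to the acetyl group, C4 is now a methylene end, and C1 has lost its selenium. In `C[Se:2][OH:5]`, Se2-O5 drops to a single bond, Se2 bears its methyl group and O5, and O5 bears the former H4.

Gas phase, electronic energies, barriers from the reactant at its lowest located minimum; the geometries come from B3LYP-D3(BJ)/def2-SVP.

From B3LYP-D3(BJ)/def2-SVP to B3LYP-D3(BJ)/def2-TZVP this step's barrier goes from 15.8 kcal/mol to 18.1 kcal/mol: by +2.3 kcal/mol.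

Over 62 steps of the class, computed alike, that change has a median of +2.6 kcal/mol; its middle eight tenths run from +1.8 kcal/mol to +3.2 kcal/mol: this step lies inside that span.

Add the class's median to a barrier at B3LYP-D3(BJ)/def2-SVP: in eight of ten or more of these steps the sum lay within 0.8 kcal/mol of the barrier at B3LYP-D3(BJ)/def2-TZVP; on a next step of the class allow for as much.

On this step itself 15.8 kcal/mol with the median added gives 18.4 kcal/mol, 0.3 kcal/mol from the 18.1 kcal/mol at B3LYP-D3(BJ)/def2-TZVP: within that allowance; taken as it is, the barrier at B3LYP-D3(BJ)/def2-SVP misses that at B3LYP-D3(BJ)/def2-TZVP by 2.3 kcal/mol; this step is one of the 62 steps counted.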